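The groups at the reacting atoms can be read off the drawing: `CC(C)/[C:6](=[C:2](\C)[N-:5][N+:7]#[C:1]C)[CH3:3]>>CC(C)[C:6](/[C:2](C)=[N:5]\[N:7]=[CH:1]\C)=[CH2:3]`. C3 is a methyl carbon bearing H3, and it stands on C6. C6 carries an isopropyl group and is double-bonded to C2. C2 bears a methyl group and N5. N5 carries the formal negative charge and is joined to N7, which carries the formal positive charge. N7 is triple-bonded to C1, and C1 bears a methyl group of its own.

The step drawn here, read from left to right, is a [1,6] shift of hydrogen from a methyl group, cis to the dipole on the far carbon of the vinyl group, to the nitrile carbon of an N-vinyl nitrile imine, giving an azine. This shift is one of two rival steps of this nitrile imine, and this calculation does not show it to beat the other, ring closure to a 4H-pyrazole.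

Which bonds to hydrogen change? H3 passes from C3 to C1: H3-C3 breaks and H3-C1 forms.

What becomes of the chain between those two carbons? C3-C6 rises to a double bond, and C6-C2 drops to a single bond. C2-N5 rises to a double bond. N7-C1 drops to a double bond.

What stands at the reacting atoms in the azine? C3 is a methylene end on C6. C1 bears the former H3 and its methyl group. N5 and N7 carry no formal charge.

Barriers are heights above the reactant at its lowest located minimum; one level serves throughout, B3LYP-D3(BJ)/def2-SVP, and the energies are electronic; the structures are the gas-phase ones throughout, and a solvent model is laid on them in single-point calculations. In the gas phase this step's barrier is 22.7 kcal/mol; in a conductor-like polarizable continuum model of toluene it is 22.4 kcal/mol, a shift of -0.3 kcal/mol with the change of medium. In the class as counted, 99 steps, the shift of the barrier has -0.3 kcal/mol as its median and -0.5 kcal/mol to -0.1 kcal/mol as the span of eight in ten; this step is one of the counted; it lies within that span. Turning to a further step of this class, take 0.3 kcal/mol off its barrier in the gas phase to estimate the one in the conductor-like model of toluene; that estimate has a margin of 0.2 kcal/mol (so far does the span reach from its median); no error of a continuum model is in that margin, only the spread of the shift; the margin of this class is larger than half of its median shift (0.2 kcal/mol against 0.3 kcal/mol): in eight of ten counted steps the barrier shifts the same way, by -0.5 kcal/mol at one end and -0.1 kcal/mol at the other, so the class gives the direction and not the size. For the step at hand, 22.7 kcal/mol less 0.3 kcal/mol gives 22.4 kcal/mol, the very value computed in the conductor-like model of toluene, to the tenth; the barrier in the gas phase, left as it is, lies 0.3 kcal/mol from the value computed in the conductor-like model of toluene.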